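The step is drawn as `CS[C:3](=[S:4])[O:9][CH2:5][CH2:8]CCl>>CS[C:3]([SH:4])=[O:9].ClC[CH:8]=[CH2:5]`. As drawn, from left to right, this step is a Chugaev elimination.

The reactant `CS[C:3](=[S:4])[O:9][CH2:5][CH2:8]CCl` is a xanthate ester. The methylthio group sits on its thiocarbonyl carbon C3, and the chloromethyl group sits on C8, the carbon that holds the hydrogen H8. The ester oxygen O9 is bonded to the methylene carbon C5, which is the neighbour of C8 in the chain. Two molecules stand on the product side. One is `CS[C:3](=[O:9])[SH:4]`, in which C3 is a carbonyl carbon and S4 is a thiol sulfur bearing the former H8. The other is `[CH2:5]=[CH:8]CCl`, allyl chloride, whose alkene carbons are C8 and C5. The H8-S4 bond is new on the product side, and the H8-C8 and C5-O9 bonds are gone. C8-C5 rises to a double bond, O9-C3 rises to a double bond, and C3-S4 drops to a single bond. At the transition state, the reacting atoms form a ring of six atoms.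

Geometries, harmonic frequencies and energies are all computed at B3LYP-D3(BJ)/def2-SVP in the gas phase; throughout this class one molecule becomes two; for both reaction energies the reactant side's energy is taken off the product side's: a difference between the separate, relaxed molecules of the two sides; 298.15 K, every species an ideal gas at 1 atm. This step's reaction energy is 17.3 kcal/mol in electronic energy and -1.3 kcal/mol in free energy: a correction of -18.6 kcal/mol. One molecule ends as two, so vibration has turned into free motion: the entropy term alone comes to -13.9 kcal/mol; zero-point energy and thermal enthalpy make up the other -4.7 kcal/mol of the correction. Taking every class together, over 8,144 computed steps in which one molecule becomes two, none larger than 24 non-hydrogen atoms, -15.1 kcal/mol is the median correction, and from -17.1 kcal/mol to -13.3 kcal/mol lie four in five; for a similar step of a class not counted here: take 15.1 kcal/mol off its electronic reaction energy; margin 2.0 kcal/mol. The margin is too narrow for some kinds of splitting, though, which take off about 18 kcal/mol. -18.1 kcal/mol is the median correction of 152 counted steps of this one class; four in five of them lie from -19.3 kcal/mol to -17.2 kcal/mol; this step's own correction lies inside that range. Knowing the class sharpens the estimate: take 18.1 kcal/mol off the electronic reaction energy of a further step to reach the one in free energy, margin 1.2 kcal/mol, as far as that range reaches from the median; both margins are on the correction between the two kinds of energy, neither on the level's own error. The coarser rule, worked on this step, gives 2.2 kcal/mol where the calculation has -1.3 kcal/mol: 3.5 kcal/mol apart, outside the coarser rule's margin of 2.0 kcal/mol. The class's rule yields 17.3 kcal/mol less 18.1 kcal/mol, that is -0.8 kcal/mol, and leaves 0.5 kcal/mol to the computed -1.3 kcal/mol: inside the class's margin of 1.2 kcal/mol; of the two the class's rule lands nearer.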